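How hard is it to swing the benzene ring past the pyrazole ring in this molecule? Begin with the groups that flank the bond joining those two rings.

Here is the molecule: `C(n1[n:8][c:1](-[c:2]2[cH:5]ccc[c:9]2[CH3:3])[c:6]([CH2:7]NCCN2CCN(CC2)C)c1)(C)C`

The moving part is C2-C1, the single bond from C2 of the benzene ring to C1 of the pyrazole ring. Of the four atoms beside the axis, C9 bears a methyl group, C5 bears a hydrogen, C6 bears a methylene carbon and N8 is bare. The step is the passage of two linked aromatic rings through one plane. In the flat form C9 lines up with N8, and C5 with C6. Further out, an isopropyl group sits on the pyrazole nitrogen bonded to N8, and the arm at C6 runs through an ethylene chain to a methylpiperazine. The neural network potential OrbMol v2 supplied both geometries and energies.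

The forecaster, who saw only the drawing and the motion, noticed that each side of the bond carried one demanding and one undemanding neighbour. This passage looked like the kinder of the two, as the alternative drove the methyl group straight into the arm. The forecaster judged that the methyl group pressed on the lone pair of N8 with little real crowding, while H5 pushing against the methylene at C6 was the more serious clash. The exocyclic bonds of the pyrazole ring splayed outward, which seemed to relieve both contacts compared with a true biphenyl. The arm could also swing its chain out of the plane, the ring angles could open a little, and some conjugation regained at planarity promised to trim the barrier further. The forecaster therefore settled on a modest barrier and pictured a strongly twisted minimum, pushed there by the methyl group and the neighbouring arm. The distant isopropyl group and piperazine seemed to matter little, apart from some weak contact between the side-chain amine and the rings.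

Now for the calculation. The zero is the starting minimum, with gas-phase electronic energy, unless said otherwise. The passage costs a barrier of 3.9 kcal/mol in electronic energy. The path began from a single initial conformer. On the barrier in electronic energy the forecaster gave 5.0 kcal/mol, which is 1.1 kcal/mol too high. The step ends 1.2 kcal/mol above its start in electronic energy. The same profile gives a barrier of 2.7 kcal/mol in electronic energy for the way back and a free energy barrier of 5.6 kcal/mol at 298 K (low modes after Grimme). The free energy of the step at 298 K comes to 1.2 kcal/mol.

Keep one caveat in mind as you read these energies. The potential approximates ωB97M-V in def2-TZVPD.

Next, follow the geometry along the path. The twist about C2-C1 is about 55° in the form it leaves, 1° at the transition state and about 40° in the form it reaches. The guess for the twist at the start, 57°, lay about 2° too wide. The torsion angle C9-C2-C1-C6 is 180° in the transition state. At the transition state, where C9 meets N8, H3···N8 is down to 2.52 Å. On the edge where C5 faces C6, the closest contact at the saddle point is H5···H7 at 2.00 Å. C2-C1 stays at 1.48 Å throughout. The angle C5-C2-C1 passes from 119° through 119° at the transition state to 118°. Only this passage was computed, not the one that brings C9 past C6.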